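`C1CC1[C:9](C1CC1)=[O+:6][O-:5].C[OH:3]>>C[O:3][C:9](C1CC1)(C1CC1)[O:6][OH:5]`

`c1cncc([C:9](c2cccnc2)=[O+:6][O-:5])c1.C[OH:3]>>C[O:3][C:9](c1cccnc1)(c1cccnc1)[O:6][OH:5]`

One class holds both reactions shown: taken from left to right as drawn, either one is an addition of the O-H bond of a single water or alcohol molecule across a carbonyl oxide, computed in the gas phase.

Same in both: the partner is methanol, and the two bonds to form and the one to break are the same. Left-hand side of each reaction: two separate molecules. One is methanol, with H3 on O3. The other is the carbonyl oxide, where C9 is double-bonded to O6, O6 carries a formal plus charge, and O5 sits on O6 with a formal minus charge. Right-hand side of each reaction: one neutral molecule. C9 now has four single bonds, O3 bears the methyl group and sits on C9, and O5 ends in H3, which makes a hydroperoxide arm on C9 through O6.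

Bond changes, told once for both members: C9-O3 forms and O5-H3 forms, O3-H3 breaks, and C9-O6 drops to a single bond.

The one change between the members is the pair of identical groups on C9. The cyclopropyl member has two cyclopropyl groups there, each a three-membered carbon ring. The 3-pyridyl member has two 3-pyridyl groups, each a six-membered ring with one nitrogen, three bonds from C9. On both sides of each reaction, these groups are bonded directly to C9, an atom whose bonds change.

Either member's reaction energy is a difference between the separate, relaxed molecules of the two sides: right-hand side less left-hand side; reactants and products keep their gas-phase structures, and the solvent model is applied to these in a single-point calculation; what is compared throughout is the electronic reaction energy at B3LYP-D3(BJ)/def2-SVP; two reaction energies within 1.0 kcal/mol of each other are too close to call; otherwise the more negative one is named as the lower.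

For the reaction energy in the gas phase the calculation returns -41.1 kcal/mol for the cyclopropyl member and -41.1 kcal/mol for the 3-pyridyl member, one and the same value to the tenth: no lower member is named.

In a conductor-like polarizable continuum model of toluene the reaction energy of the cyclopropyl member is -37.1 kcal/mol and that of the 3-pyridyl member -38.7 kcal/mol; the difference comes to 1.6 kcal/mol, and the lower value belongs to the 3-pyridyl member.

Run the 3-pyridyl member's reaction forwards and the cyclopropyl member's backwards, on paper: the energy of that exchange is the 3-pyridyl member's reaction energy less the cyclopropyl member's.

Putting the conductor-like model of toluene in place of the gas phase shifts the cyclopropyl member's reaction energy by +4.0 kcal/mol and the 3-pyridyl member's by +2.4 kcal/mol; with its sign, the difference is 0.0 kcal/mol before and -1.6 kcal/mol after the change, 1.6 kcal/mol apart.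

For this class the count runs over 132 pairs, which draw on 95 reactions: a reaction energy shifts by 3.6 kcal/mol in the median, a difference by 0.3 kcal/mol (sizes only); eight in ten differences change by 0.7 kcal/mol at most; a lower member can be named in the gas phase in 87 pairs: in the conductor-like model of toluene the same member is lower in 81, the other in none, and the call is too close in 6; this pair was itself counted.

For one more pair from the class, the difference in the gas phase serves as the estimate in the conductor-like model of toluene, to within 0.7 kcal/mol eight times out of ten; of the 87 ranked pairs the ranking survives in 81; for a single reaction energy the median shift is 3.6 kcal/mol, two times the difference's 0.3 kcal/mol or more; the accuracy of the continuum model is not what these counts test.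

The rule, applied to this pair, misses by 1.6 kcal/mol, outside the 0.7 kcal/mol allowed; the call is too close in the gas phase; in the conductor-like model of toluene the lower reaction energy belongs to the 3-pyridyl member.

How often such an estimate holds was counted on some computed cases of the class; for further cases it may hold less often.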